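`COC/[C:9](=[N:3]\C)[O:1][c:5]1ccccc1`

Keep two bonds in view, C5-N3 and C5-O1, and read this reaction: `COC/[C:9](=[N:3]\C)[O:1][c:5]1ccccc1>>COC[C:9]([N:3](C)[c:5]1ccccc1)=[O:1]`. As drawn, from left to right, this step is a Chapman rearrangement. What do you have on the left? A phenyl imidate: O1 links the central carbon C9 to the ring carbon C5, and N3 is the imine nitrogen, drawn with its double bond to C9. And on the right? An amide: O1 is now the carbonyl oxygen on C9, and N3 is an amide nitrogen bonded to C9, to the ring carbon C5 and to a methyl group. Which of your two bonds is new, and which is gone? C5-N3 forms on the product side, and C5-O1 is lost, which means that C5 passes from O1 to N3. What happens between C9 and its two neighbours? C9-N3 drops to a single bond, and O1-C9 rises to a double bond. Now look at what sits at the reacting atoms. N3 carries the methyl group. C9 carries a methoxymethyl group, bonded through its methylene carbon. C5 belongs to a phenyl ring that has no further substituent. Both levels are run on one set of geometries, from B3LYP-D3(BJ)/def2-SVP; a reaction energy is the difference between the reactant and the product, each at its lowest located minimum; the energies are electronic, in the gas phase. From M06-2X/def2-TZVP to ωB97M-V/def2-TZVP this step's reaction energy goes from -19.8 kcal/mol to -21.1 kcal/mol, a shift of -1.3 kcal/mol. Among the 151 steps counted for this class, the median shift is -1.2 kcal/mol and eight of ten fall between -1.7 kcal/mol and -0.7 kcal/mol; this step, one of those counted, lies inside that span. For a further step in this class, the class's rule gives its reaction energy at ωB97M-V/def2-TZVP as the one at M06-2X/def2-TZVP less 1.2 kcal/mol; the margin is 0.5 kcal/mol (how far the span above reaches from its median); it is the shift's spread that the margin measures: how near either level comes to the true value is another matter. For this step the rule yields -19.8 kcal/mol less 1.2 kcal/mol, that is -21.0 kcal/mol; at ωB97M-V/def2-TZVP the calculation gives -21.1 kcal/mol, a gap of 0.1 kcal/mol, inside the margin.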